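We put the reaction on the board as drawn: `N[C:3](=O)[CH3:9].[O:1]=[N:2][NH2:5]>>N[C:3](=O)[N+:2]([O-:1])([NH2:5])[CH3:9]`. Of the nitrogen and the oxygen of the nitroso group, whose charge changes most on the way to the transition state?

As for the names, partner A is `[NH2:5][N:2]=[O:1]`, which bears O1, N2 and N5, and partner B is `[CH3:9][C:3](N)=O`, which bears C3 and C9. One molecule is an amide with a methyl group on its carbonyl carbon, the other a nitroso group that bears an amino group. C9-N2 forms, C3-N2 forms and C9-C3 breaks, and the product is drawn with a positive nitrogen next to a negative oxygen. In the calculation, where the path begins, the two partners lie side by side in one complex.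

Atom by atom, the IAO charge, at B3LYP-D3(BJ)/def2-SVP, in e at the reactant end of the path, then at the transition state, then at the product end: O1 -0.37, -0.42, -0.64; N2 0.13, 0.35, 0.31; C9 -0.45, -0.45, -0.30; C3 0.45, 0.46, 0.49; N5 -0.34, -0.38, -0.47.

N2 is the nitroso nitrogen, drawn between the oxygen O1 and the amino nitrogen N5, and in the computed charges the largest shift toward positive charge among the labelled atoms on the way to the transition state is N2's: 0.22 e. For the whole molecule around N2 we read that partner A as a whole bears a net charge of +0.12 e at the transition state: it has given up that much negative charge to the other partner. Of the whole shift in charge on the labelled atoms the larger part lies after the transition state.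

Bond by bond, the Wiberg order (IAO basis, at B3LYP-D3(BJ)/def2-SVP) at the reactant end of the path, the transition state, the product end: C9-N2 0.01, 0.29, 0.93; C3-N2 0.00, 0.82, 0.73; C9-C3 0.99, 0.33, 0.00; N2-O1 1.66, 1.41, 1.12; N5-N2 1.36, 1.11, 0.92.

C3 is the carbonyl carbon of the amide and C9 is the methyl carbon attached to it; with N2 these two make up the three-membered ring of the transition state, and among the bonds that form or break the one furthest along at the transition state is C3-N2, which forms, at 111% of its change in bond order; the one least far along is C9-N2, which forms, at 30%. Four of the changing bonds end at N2, and we write down the Wiberg orders of an atom's own changing bonds, summed at the reactant end of the path, then at the transition state, then at the product end: N2 (C9-N2, C3-N2, N2-O1 and N5-N2): 3.03, 3.63, 3.70, with a value at the transition state that is neither its lowest nor its highest by as much as 0.10.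

For the insertion of N2 between the methyl carbon and the carbonyl carbon the calculation finds a barrier in electronic energy above the separated molecules at ωB97M-V/def2-TZVP//B3LYP-D3(BJ)/def2-SVP in the gas phase that comes to 62.8 kcal/mol.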